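`C/[CH:6]=[CH:1]/[CH2:5][SiH2:4]C1CCCC1`

Two bonds to track here, Si4-C6 and Si4-C5, in `C/[CH:6]=[CH:1]/[CH2:5][SiH2:4]C1CCCC1>>C[C@H:6]([CH:1]=[CH2:5])[SiH2:4]C1CCCC1`. The starting molecule is an allylsilane built on a chain of four carbons: a methyl group, then C6, C1 and C5, with silicon on the C5 end. The double bond lies between C6 and C1 and is drawn (E). C6 carries the methyl group and one hydrogen, C1 carries one hydrogen, and C5 carries two hydrogens beside its bond to silicon. Si4 bears two hydrogens and a cyclopentyl group. That group is a saturated ring of five carbons, attached through one of them. In this step the silyl group moves across the three-carbon allyl unit, from one end to the other: Si4-C5 breaks and Si4-C6 forms, with C1 in the middle never bonded to silicon as drawn. C1-C6 drops to a single bond and C5-C1 rises to a double bond. What is new in the product is a terminal alkene, with C5 as a methylene end, and a stereocentre at C6, which now bears silicon, the methyl group, one hydrogen and C1.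

This reaction's class has a card (the numbers of one class's reactions, counted together), which rests on 41 reactions of our own computing; each is, as drawn, a 1,3-silyl shift of an allylsilane; these reactions all start from an (E)-crotylsilane with two hydrogens and one further group on silicon, an allylsilane with an (E) group at position 3 and three hydrogens, or two methyl groups and one hydrogen on silicon, or an allylsilane with a (Z) group at position 3 and three hydrogens on silicon. Electronic energies throughout, at ωB97M-V/def2-TZVP//B3LYP-D3(BJ)/def2-SVP in the gas phase; barriers are measured from the minimum at the reactant end of the path. The card's barriers: median 48.6 kcal/mol; eight in ten from 42.7 kcal/mol to 51.5 kcal/mol. For a member left out, the estimate by the others' median lies 2.6 kcal/mol from its calculated barrier on the mean; it comes within two kcal/mol for 54% of the members. The estimate for this reaction is 48.6 kcal/mol: the median of the members beside it. This reaction's calculated barrier is 46.3 kcal/mol. Held against the range that eight in ten of the card's barriers fill, this barrier lies inside it. The estimate is 2.3 kcal/mol too high; this miss is about as large as the card's mean error, 2.6 kcal/mol. At the saddle point, the card has Si4-C6 between 2.31 Å and 2.41 Å in eight of ten reactions and estimates 2.35 Å; calculated: 2.32 Å; the card has Si4-C5 between 2.32 Å and 2.46 Å in eight of ten reactions and estimates 2.35 Å; calculated: 2.33 Å.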